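The bonds to be made and broken can be read from the labels in `N#CC[C:7](=[O:8])[SiH3:6]>>N#CC[C:7][O:8][SiH3:6]`: Si6-O8 forms and Si6-C7 breaks. The step drawn here, read from left to right, is a 1,2-shift of silicon from carbon to oxygen in an acylsilane.

The reactant, `N#CC[C:7](=[O:8])[SiH3:6]`, is a short open chain: a cyano group, then a methylene carbon, then the carbonyl carbon C7. As drawn, C7 has three neighbours: the methylene carbon, the oxygen O8 through a double bond, and the silicon Si6 through a single bond. Si6 holds three hydrogens besides C7, so C7 is the only heavy atom attached to the silyl group. O8 has C7 as its only partner. Si6 and O8 are therefore both attached to the same carbon, and the new bond links these two neighbours of C7. In the same step, C7-O8 drops to a single bond. The methylene carbon keeps its two hydrogens and stays bonded to C7 and to the cyano carbon, and the carbon-nitrogen triple bond is drawn the same on both sides. The three hydrogens remain on Si6. Neither molecule contains a ring, and neither carries a formal charge.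

The product, `N#CC[C:7][O:8][SiH3:6]`, has a new silicon-oxygen bond: O8 now bears two single bonds, one to C7 and one to Si6. C7 is a carbene carbon as drawn, with two bonds, one to the methylene carbon and one to O8, and no hydrogen.

Gas phase, electronic energies, barriers from the reactant at its lowest located minimum; the geometries come from B3LYP-D3(BJ)/def2-SVP. Between B3LYP-D3(BJ)/def2-SVP and ωB97M-V/def2-TZVP this step's barrier moves by -6.8 kcal/mol: from 39.0 kcal/mol to 32.2 kcal/mol. Eight of ten of the 77 steps of its class computed alike show a move between -7.7 kcal/mol and -6.7 kcal/mol, with a median of -7.0 kcal/mol: this step lies inside that span. A next step of this class computed alike: its barrier at B3LYP-D3(BJ)/def2-SVP plus the class's median, give or take 0.7 kcal/mol, is what to expect at ωB97M-V/def2-TZVP: it held in eight of ten or more of these steps. For this step too the sum came within the allowance: 32.0 kcal/mol, 0.2 kcal/mol from its barrier at ωB97M-V/def2-TZVP; with nothing added the two barriers lie 6.8 kcal/mol apart; this step is one of the 77 steps counted.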